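The forecaster reasoned that a ring of four reacting atoms would force the forming and breaking bonds into poor overlap. It reasoned that a step of this shape would therefore be costly even with polar atoms in the ring. The structures that prompted this thought are the two reactants `N[CH:3]=[O:5]` and `[H]/N=[CH:6]\[NH2:8]` and the single product `[H]/N=[CH:6]\[O:5][CH:3](N)[NH2:8]`.

Read off the drawings, the change is a four-centre exchange. In the reactants N8 is the amino nitrogen bonded to C6, and O5 is doubly bonded to C3. In the product N8 sits on C3 and O5 bridges C3 and C6. N8-C3 forms, O5-C6 forms, and N8-C6 breaks. C3-O5 drops to a single bond. The four atoms C3, O5, C6 and N8 make up the ring at the saddle point.

On the barrier, the forecaster argued that taking N8 away from C6 would destroy the delocalisation of the amidine unit and would cost energy. It thought that the amino group already on C3 should make the carbonyl carbon a poorer target for N8. The forecaster judged that the saturated carbon of the product, with two amino groups and an oxygen, would give back little stabilisation. It expected the new imidate linkage at C6 to offer no strong driving force. From these points the forecaster concluded that the barrier should be high for a polar addition.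

On the look of the transition state, the forecaster assumed that the product would lie above the reactants in energy. It inferred that the transition state should then be late. The forecaster pictured N8-C6 as strongly stretched, and it expected O5-C6 to be the shorter of the two contacts, with both beyond an ordinary single bond.

The geometry comes next. The calculation gives lengths of 1.55 Å for N8-C3 and 1.84 Å for O5-C6 and 1.70 Å for N8-C6 at the transition state. The guess that O5-C6 would be shorter than N8-C6 does not hold. How much bonding these distances carry needs a definition: the charges are IAO charges and the bond orders are of Wiberg's kind, in the IAO basis, at B3LYP-D3(BJ)/def2-SVP on the data set's geometries. In these terms the saddle point shows N8-C3 with a bond order of 0.82 at the transition state and O5-C6 with a bond order of 0.43. The bond to be given up appears as N8-C6 with a bond order of 0.64, and the former carbonyl bond as C3-O5 with a bond order of 1.12. On how far each has come: N8-C3 stands at 80% of its change in bond order, and O5-C6 stands at 41% of its change in bond order. For the third bond, N8-C6 stands at 46% of its change in bond order. Over the whole ring, on average the three forming and breaking bonds stand at 56% of their change in bond order. The calculation also gives a synchronicity of 0.78 at the transition state. The charges in the ring include a charge of -0.59 e on O5 at the transition state and a charge of -0.34 e on N8.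

The remaining question is how high the saddle point stands. As a convention, what follows is electronic energy at B3LYP-D3/TZVP in the gas phase wherever nothing else is named, with each barrier counted from the separate reactants, each as the data set optimised it on its own. The energies are the RGD1 data set's own, at B3LYP-D3/TZVP; the set assigned the saddle point to this reaction with a trained classifier and reports no path followed from it at a DFT level; bond orders and charges are ours, at B3LYP-D3(BJ)/def2-SVP on the data set's geometries. The calculation gives a 56.2 kcal/mol barrier in electronic energy at B3LYP-D3/TZVP in the gas phase (above the separate reactants, each as the data set optimised it on its own). The two sides of the step differ by a reaction energy of 9.9 kcal/mol in electronic energy at B3LYP-D3/TZVP in the gas phase (between the molecules of the two sides, each as the data set optimised it on its own). For the back reaction the calculation gives a reverse barrier of 46.2 kcal/mol in electronic energy at B3LYP-D3/TZVP in the gas phase (above the product as the data set optimised it on its own).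

The verdicts can now be set beside these numbers, item by item. On the height: the blind forecast of 48.0 kcal/mol for the barrier in electronic energy at B3LYP-D3/TZVP in the gas phase (above the separate reactants, each as the data set optimised it on its own) came out 8.2 kcal/mol too low. On the character of the saddle point: the blind forecast that the transition state would be late does not hold: the transition state is central. On the forming bond to oxygen: the blind forecast of 1.85 Å for O5-C6 at the transition state came out 0.01 Å too long, which counts as a hit. On the breaking bond to nitrogen: the forecast of 1.95 Å for N8-C6 came out 0.25 Å too long.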